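What can be read off the drawings alone? One partner is `[H]/[N:8]=[N:7]\N`: a nitrogen-nitrogen double bond between N7 and N8, with an amino group on N7 and a single hydrogen on N8. The other is `[H]/[N:9]=[CH:6]\[CH3:2]`: a carbon-nitrogen double bond between N9 and C6, with a hydrogen on N9 and a methyl carbon, C2, next to C6; H2 is one of the methyl hydrogens. The product is `N[N:7]([NH2:8])[NH:9][CH:6]=[CH2:2]`. Comparing the two sides gives the list of changes. N7-N9 forms and N8-H2 forms. C2-H2 breaks. C6-C2 rises to a double bond, while N9-C6 drops to a single bond and N7-N8 drops to a single bond. The reacting atoms N7, N8, H2, C2, C6 and N9 close a ring of six atoms at the transition state.

What would one expect from this much? The forecaster reasoned that the lone pair on N9 should make the opening contact, in the manner of an amine adding to an azo group. It thought that H2 sat on a methyl-type carbon of no special acidity (a mistake, since the adjacent carbon-nitrogen double bond acidifies that hydrogen), so that its transfer should be the harder part and come afterwards. The forecaster judged that the amino group on N7 would blunt N7 as a target, and it thought that the same group would make N8 readier to collect the hydrogen. It assumed that the two effects would cancel, so the barrier should be an ordinary one for small azo partners in reactions of this kind. The forecaster concluded that staggered bond changes would give a path in two stages through one saddle point, and it expected that saddle point near the middle of the overall progress.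

Each of these claims needs a number. Two conventions come beforehand: by bond order is meant the Wiberg bond order in the IAO basis, and the level is B3LYP-D3(BJ)/def2-SVP in the gas phase and the energies are given in electronic energy, unless something else is named; a barrier is counted from the complex of the two partners.

Where do the atoms of the ring stand at the reactant end of the path? The calculation finds that at 2% of the stretch of the path in which the bonds change the electronic energy at B3LYP-D3(BJ)/def2-SVP in the gas phase is 16.8 kcal/mol above the complex of the two partners, with N8-H2 at 1.88 Å (bond order 0.06), N7-N9 at 2.59 Å (0.02), C2-H2 at 1.11 Å (0.86).

Which of the three bonds moves when? For the hydrogen, C2-H2 reaches half of its change at 22% of the stretch of the path in which the bonds change, and N8-H2 reaches half of its change at 24% of that stretch. For the bond between the two nitrogen atoms, N7-N9 reaches half of its change at 67% of that stretch. On the sequence: the blind forecast that N7-N9 would change before N8-H2 along the path does not hold: along the path N8-H2 changes before N7-N9.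

Where is the top of the path, and what do the lengths look like there? In the computed profile at 36% of the stretch of the path in which the bonds change the electronic energy at B3LYP-D3(BJ)/def2-SVP in the gas phase is 45.4 kcal/mol above the complex of the two partners, with N8-H2 at 1.09 Å (bond order 0.73), N7-N9 at 2.34 Å (0.25), C2-H2 at 1.85 Å (0.15). The blind forecast that the transition state would be central does not hold: judged by how far the bond changes have come, the transition state is late.

How high is that top? The saddle point stands for a 45.4 kcal/mol barrier in electronic energy above the complex of the two partners at B3LYP-D3(BJ)/def2-SVP in the gas phase. A single-point energy on the same geometries yields a 52.7 kcal/mol barrier in electronic energy above the complex of the two partners at ωB97M-V/def2-TZVP//B3LYP-D3(BJ)/def2-SVP in the gas phase. As to the height, the blind forecast of 27.0 kcal/mol for the barrier in electronic energy above the complex of the two partners at B3LYP-D3(BJ)/def2-SVP in the gas phase was 18.4 kcal/mol too low.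

Does the profile divide into parts? The blind forecast that the path would run in two stages does not hold: the path has a single stage.

What remains to look at is the product end, with N7-N9 as the distance to check: at 98% of the stretch of the path in which the bonds change the electronic energy at B3LYP-D3(BJ)/def2-SVP in the gas phase is 35.0 kcal/mol above the complex of the two partners, with N8-H2 at 1.02 Å (bond order 0.90), N7-N9 at 1.58 Å (0.85), C2-H2 at 2.59 Å (0.01).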